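A: The forecaster could see the structures, the bonds that change, the level, the medium and what was asked. It could see no number of the calculation. Here is what it had in front of it: `FC(F)(F)C(F)(F)[CH2:8][CH2:6][O:7][CH:2]=[O:1]>>[OH:1][CH:2]=[O:7].FC(F)(F)C(F)(F)[CH:8]=[CH2:6]`.

B: Read that for me, atom by atom.

A: The formyl group, with C2 doubly bonded to O1, sits on O7. C6 is a methylene joined to O7 and C8, and C8 carries H8 and the pentafluoroethyl group. H8-O1 forms, H8-C8 breaks and C6-O7 breaks. C8-C6 rises to a double bond, O7-C2 rises to a double bond, and C2-O1 drops to a single bond.

B: And the name of the step?

A: The step drawn here, read from left to right, is an ester pyrolysis (syn elimination of an acid from a carboxylic or carbonic ester).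

B: What did the forecaster reason from all this?

A: The forecaster pictured O1 reaching over to H8 through a six-membered cyclic transition state. It reasoned that C6 is a primary carbon and would give little help to the partial positive character there. The forecaster argued that the pentafluoroethyl group would make H8 a little more acidic. It also thought that this group would destabilize the positive charge spreading toward the forming double bond. The forecaster judged that these effects would roughly cancel or be slightly unfavorable. It guessed a figure for the barrier on that reasoning.

B: And for the shape of the saddle point?

A: The forecaster expected a substantial stretch in C6-O7 and guessed a figure for it. It guessed a separate figure for H8-O1. The forecaster concluded that the transition state would sit roughly midway between reactant and products, and it called that central.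

B: Then to the calculation. How high is the climb?

A: What follows is free energy (harmonic, 1 atm) at B3LYP-D3(BJ)/def2-TZVP on geometries from B3LYP-D3(BJ)/def2-SVP in the gas phase wherever nothing else is named, with each barrier counted from the reactant at its lowest located minimum. With the saddle point and the minima on both sides kept as optimised at B3LYP-D3(BJ)/def2-SVP, the barrier in free energy (harmonic, 1 atm) above the reactant at its lowest located minimum in the gas phase comes to 41.5 kcal/mol at B3LYP-D3(BJ)/def2-SVP, 45.2 kcal/mol at B3LYP/6-31G(d), 45.2 kcal/mol at ωB97M-V/def2-TZVP, 45.5 kcal/mol at ωB97X-D/6-311+G(d,p) and 41.8 kcal/mol at B3LYP-D3(BJ)/def2-TZVP. The blind forecast of 47.0 kcal/mol for the barrier in free energy (harmonic, 1 atm) above the reactant at its lowest located minimum at B3LYP-D3(BJ)/def2-TZVP//B3LYP-D3(BJ)/def2-SVP in the gas phase came out 5.2 kcal/mol too high.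

B: What lies between the two sides of the step?

A: Between them stands a reaction energy in free energy (harmonic, 1 atm) between the separate, relaxed molecules of the two sides at B3LYP-D3(BJ)/def2-TZVP//B3LYP-D3(BJ)/def2-SVP in the gas phase that comes to 1.6 kcal/mol.

B: Does a continuum medium move the barrier?

A: Going from the gas phase to the SMD (solvation model based on density) continuum model of acetonitrile at B3LYP-D3(BJ)/def2-SVP, in electronic energy, moves the barrier, counted from the reactant at its lowest located minimum, by 0.2 kcal/mol, which counts as about the same. Going from the gas phase to the SMD (solvation model based on density) continuum model of toluene at B3LYP-D3(BJ)/def2-SVP, in electronic energy, moves the barrier, counted from the reactant at its lowest located minimum, by 0.1 kcal/mol, which counts as about the same.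

B: Now the saddle point itself. What does its motion look like?

A: The optimised structure has a single imaginary frequency of 1531i cm-1, and its reacting atoms form a ring of six atoms. The ring carries an angle H8-C8-C6-O7 of 6° at the transition state. H8-C8 makes up 52% of the stretching of the three forming and breaking bonds in the imaginary mode, and H8-O1 makes up 47% of the stretching of the three forming and breaking bonds in the imaginary mode. C6-O7 makes up 1% of the stretching of the three forming and breaking bonds in the imaginary mode.

B: Take the carbon-oxygen bond that breaks.

A: The path opens with C6-O7 measuring 1.43 Å at the reactant end of the path, and the saddle point has C6-O7 measuring 1.86 Å at the transition state. The forecast of 1.95 Å for C6-O7 came out 0.09 Å too long, which counts as a hit.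

B: The new bond to hydrogen?

A: The path closes on H8-O1 measuring 0.98 Å at the product end of the path, and the saddle point holds H8-O1 measuring 1.20 Å at the transition state. The forecast of 1.30 Å for H8-O1 came out 0.10 Å too long, which counts as a hit.

B: And the bond that H8 leaves?

A: It opens with H8-C8 measuring 1.10 Å at the reactant end of the path and reaches H8-C8 measuring 1.43 Å at the transition state. By bond order is meant the Wiberg bond order in the IAO basis, by charge the IAO charge, at B3LYP-D3(BJ)/def2-SVP.

B: What are the bond orders at the saddle point?

A: The calculation has H8-O1 with a bond order of 0.45 at the transition state, H8-C8 with a bond order of 0.37 and C6-O7 with a bond order of 0.47. The bond order of H8-C8 at the transition state, 0.37, is smaller than that of C6-O7, 0.47. Around the ring stand C8-C6 with a bond order of 1.31 at the transition state, O7-C2 with a bond order of 1.49 and C2-O1 with a bond order of 1.44.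

B: How far along is each of the three bonds?

A: H8-O1 stands at 57% of its change in bond order. H8-C8 stands at 60% of its change in bond order. C6-O7 stands at 49% of its change in bond order. At the transition state, H8-C8 and H8-O1 are about equally far along.

B: And over the whole path?

A: Along the path H8-O1 and C6-O7 change together. Along the path the bonds change in one stage. On average the three forming and breaking bonds stand at 55% of their change in bond order at the transition state. The blind forecast that the transition state would be central holds: the saddle point is central.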